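Check the drawing before believing anything about it: `C[O:1][CH2:3][CH:2](C)O>>C[O:1][C:2](C)(O)[CH3:3]`. C3 is a methylene carbon and carries the methoxy group through O1. Its neighbour C2 carries a methyl group, a hydroxyl group and the hydrogen H2. On the product side, C2 bears both oxygens and C3 has become a methyl group. Four changes can be read straight off: C3-H2 forms, C2-O1 forms, C2-H2 breaks and C3-O1 breaks. At the transition state the reacting atoms form a ring of four atoms.

The forecaster reasoned that H2 and O1 would both bridge C2 and C3 in one transition state. It expected this to be costly with two bonds partly broken at once. The forecaster judged that the two oxygens on C2 should stabilise each other in the product, and that the transition state should sit about midway between the two ends. The forecaster reasoned that the light hydrogen would bridge readily, while the oxygen would have to swing a heavier, more directional bond. It expected the hydroxyl oxygen to help C2 as H2 departs. C2-H2 should loosen first, and the positive character at C2 should then invite O1 to form C2-O1, with C3-O1 expected to release last. The forecaster concluded that the path would unfold in two stages, with the hydrogen shift preceding the oxygen shift.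

Now to the calculation, with its terms set out: unless something else is named, an energy here is an electronic energy at B3LYP-D3(BJ)/def2-SVP in the gas phase, and a barrier is counted from the minimum at the reactant end of the path. The charges are IAO charges and the bond orders are of Wiberg's kind, in the IAO basis.

How much bond do H2 and O1 keep to their old carbons, and how much have they found on the new ones? 26% into the stretch of the path in which the bonds change, the electronic energy at B3LYP-D3(BJ)/def2-SVP in the gas phase stands at 89.5 kcal/mol above the minimum at the reactant end of the path; C3-H2 is 1.40 Å long (bond order 0.44), C2-O1 is 2.38 Å long (0.14), C2-H2 is 1.59 Å long (0.32), C3-O1 is 1.98 Å long (0.34).

Where, then, does the transition state lie? The transition state lies at 27% of the stretch of the path in which the bonds change. The blind forecast that the transition state would be central holds: judged by how far the bond changes have come at the transition state, 51% on average (under 40% early, over 60% late), the transition state is central; the per cent of the stretch says where it lies on the way, which is another measure.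

How high is the pass that H2 and O1 must cross? The calculation reaches a barrier in electronic energy above the minimum at the reactant end of the path at ωB97M-V/def2-TZVP//B3LYP-D3(BJ)/def2-SVP in the gas phase that comes to 91.7 kcal/mol. The path itself carries a barrier in electronic energy above the minimum at the reactant end of the path at B3LYP-D3(BJ)/def2-SVP in the gas phase that comes to 89.7 kcal/mol. The blind forecast of 68.0 kcal/mol for the barrier in electronic energy above the minimum at the reactant end of the path at B3LYP-D3(BJ)/def2-SVP in the gas phase lies 21.7 kcal/mol under the calculated value.

Does C2-O1 keep pace with C2-H2? C2-H2 reaches half of its change at 22% of the stretch of the path in which the bonds change, and C2-O1 reaches half of its change at 56% of that stretch. The sequence of these two bonds: the blind forecast that C2-H2 would change before C2-O1 along the path holds: along the path C2-H2 changes before C2-O1.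

And does O1 let go of C3 in time with its arrival at C2? Along the path C2-O1 lags behind C3-O1. The blind forecast that C3-O1 would release last therefore does not hold. As for the shape of the path, the blind forecast that the path would run in two stages does not hold: the path has a single stage.

What do C2-O1 and C3-O1 hold at the next point worth checking? 75% into the stretch of the path in which the bonds change, the electronic energy at B3LYP-D3(BJ)/def2-SVP in the gas phase stands at 36.9 kcal/mol above the minimum at the reactant end of the path; C3-H2 is 1.11 Å long (bond order 0.93), C2-O1 is 2.02 Å long (0.60), C2-H2 is 2.15 Å long (0.00), C3-O1 is 2.37 Å long (0.01). At 75% of that stretch the path is not yet at its end: the energy there lies 48.8 kcal/mol above the minimum at the product end of the path. Over the whole step the calculation finds a -11.9 kcal/mol reaction energy in electronic energy between the minima at the two ends of the path at B3LYP-D3(BJ)/def2-SVP in the gas phase.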